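Study notes on one step: `CC(C)(C)C[CH:4]=[O+:9][BH-:6](C)C>>CC(C)(C)C[CH2:4][O:9][B:6](C)C`.

The forecaster thought that the positive oxygen bound to boron would drain electron density from C4 and make it strongly electrophilic. The forecaster reasoned that the negative boron should hold its hydride loosely.

The step drawn here, read from left to right, is a hydride shift from boron to carbon in the Lewis adduct of a borane and a carbonyl compound.

Now a plain reading of the drawing, to keep the atoms straight. O9 is bonded to C4 and to B6, with a formal plus on O9 and a formal minus on B6. B6 also holds two methyl groups and H6. C4 has a hydrogen of its own and a methylene that leads on to a tert-butyl group. On the right of the arrow the former H6 is bonded to C4, the B6-H6 bond is lost, and C4-O9 drops to a single bond. Neither O9 nor B6 has a formal charge there.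

Back to the forecaster and the energy of the step. The forecaster concluded that the step should be strongly downhill, since two formal charges would cancel. It reasoned that a weak boron-hydrogen bond and the pi bond of the carbonyl would give way to a strong carbon-hydrogen bond and a strong boron-oxygen bond. The forecaster judged that the angles of the ring of boron, oxygen, carbon and hydrogen would be the main source of the barrier. The forecaster argued that the electrophilic C4 and the nearby hydride would work against that barrier. From there the forecaster guessed a figure for its height.

The forecaster also pictured the transition state. It should be early, the forecaster reasoned, because the step would be strongly downhill and the reactant would be poised for the transfer. B6-H6 should be stretched only a little beyond its normal length, and H6-C4 should still be long.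

Now the calculation, in this order: the climb, the end of the path, the geometry, the motion at the saddle, then the bond orders. What follows is electronic energy at ωB97M-V/def2-TZVP on geometries from B3LYP-D3(BJ)/def2-SVP in the gas phase wherever nothing else is named, with each barrier counted from the minimum at the reactant end of the path. For this step the calculation gives a 12.7 kcal/mol barrier in electronic energy above the minimum at the reactant end of the path at ωB97M-V/def2-TZVP//B3LYP-D3(BJ)/def2-SVP in the gas phase. On the height, the blind forecast of 8.0 kcal/mol for the barrier in electronic energy above the minimum at the reactant end of the path at ωB97M-V/def2-TZVP//B3LYP-D3(BJ)/def2-SVP in the gas phase came out 4.7 kcal/mol too low. Across the step there is a reaction energy in electronic energy between the minima at the two ends of the path at ωB97M-V/def2-TZVP//B3LYP-D3(BJ)/def2-SVP in the gas phase that comes to -42.9 kcal/mol.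

On to the geometry, starting with the boron side of the moving hydrogen. The optimised structures have B6-H6 at 1.23 Å at the reactant end of the path and B6-H6 at 1.26 Å at the transition state. The forecast of 1.33 Å for B6-H6 came out 0.07 Å too long, which counts as a hit. The carbon side is the next thing to look at. For the new bond the path offers H6-C4 at 1.10 Å at the product end of the path and H6-C4 at 1.93 Å at the transition state. For this distance, the forecast of 1.50 Å for H6-C4 came out 0.43 Å too short.

What moves at the saddle? The transition state has a single imaginary frequency of 322i cm-1. H6-C4 makes up 97% of the stretching of the two forming and breaking bonds in the imaginary mode, and B6-H6 makes up 3% of the stretching of the two forming and breaking bonds in the imaginary mode. Along the path the bonds change in one stage.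

That leaves the question of how far along the path the transition state stands. The charges are IAO charges and the bond orders are of Wiberg's kind, in the IAO basis, at B3LYP-D3(BJ)/def2-SVP. Charges are worth a quick note, atom by atom. H6 carries -0.07 e on H6 at the reactant end of the path and then -0.02 e on H6 at the transition state. C4 carries 0.29 e on C4 at the reactant end of the path and then 0.31 e on C4 at the transition state. B6 carries 0.09 e on B6 at the reactant end of the path and then 0.16 e on B6 at the transition state.

Now the bonds themselves. The two that are drawn as forming and breaking stand at a bond order of 0.10 for H6-C4 and a bond order of 0.80 for B6-H6. The two around O9 stand at a bond order of 1.51 for C4-O9 and a bond order of 0.41 for B6-O9. Measured against the two ends of the path, H6-C4 has covered 10% of the way to its product bond order, and B6-H6 has covered 16% of the way to its product bond order. On average the two forming and breaking bonds stand at 13% of their change in bond order. The step has a synchronicity of 0.79 at the transition state. The blind forecast that the transition state would be early holds: the transition state is early.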